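Here is the reaction you have on the board: `c1coc([C:8]2=[CH:5]CCC[C@@H:3]2[N:9]=[N+:7]=[N-:4])c1>>c1coc([C:8]2=[CH:3]CCC[C@H:5]2[N:4]=[N+:7]=[N-:9])c1`. What sits at the reacting atoms? C8 carries a furan ring, joined through the ring carbon next to the oxygen, and has a double bond to C5, which bears one hydrogen. C3 bears one hydrogen and the azide group, and in that group N9 is bonded to C3, N7 stands in the middle and N4 at the free end. The step drawn here, read from left to right, is a [3,3]-sigmatropic shift of an allylic azide (Winstein rearrangement). The two sides of this step are mirror images of one molecule, which a drawing without stereo marks does not show: the step is degenerate. What is each molecule, then? Each one is a ring of six carbons, three of them methylene groups in a row, and each carries an azide group and a furan ring on neighbouring ring carbons. On the right, you find the azide group on C5, bonded through N4, with N9 at the free end. C5 bears one hydrogen there, and C3, also with one hydrogen, has its double bond to C8. Which bonds are new, and which are gone? The N4-C5 bond is new, and the N9-C3 bond is gone. C8-C5 drops to a single bond, and C3-C8 rises to a double bond. The geometries come from B3LYP-D3(BJ)/def2-SVP and stay the same at both levels; by reaction energy is meant the difference between the reactant and the product, each at its lowest located minimum; the comparison is of electronic energies in the gas phase. The reaction energy of this step is -1.2 kcal/mol at B3LYP-D3(BJ)/def2-SVP, -1.4 kcal/mol at ωB97M-V/def2-TZVP, a shift of -0.2 kcal/mol. Over 108 counted steps of this class, the shift has a median of -1.6 kcal/mol, eight of ten from -2.5 kcal/mol to -0.5 kcal/mol; this step, not one of those counted, lies over that span. As to a further step of the class, take 1.6 kcal/mol off its reaction energy at B3LYP-D3(BJ)/def2-SVP to estimate the one at ωB97M-V/def2-TZVP, give or take 1.1 kcal/mol, as far as that span reaches from the median; the margin is on the shift between the two levels alone, not on how accurate either level is. Applied to this step, the rule turns -1.2 kcal/mol into -2.8 kcal/mol (less 1.6 kcal/mol); the calculation at ωB97M-V/def2-TZVP has -1.4 kcal/mol; 1.4 kcal/mol apart, outside the margin.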